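`C[c:5]1[n:1]o[c:7](N)[cH:4]1`

Let us start with the bonds. One bond has to be made: C7-N1 forms. No bond is drawn as broken. Around that new bond, three others shift: C5-C4 rises to a double bond, C5-N1 drops to a single bond, and C7-C4 drops to a single bond.

Here is the reactant on the board, with labels, `C[c:5]1[n:1]o[c:7](N)[cH:4]1`. It is a five-membered ring. N1 is bonded to C5 on one side and to the ring oxygen on the other. C5 carries the methyl group and is bonded to C4, which carries the one ring hydrogen. C4 is bonded to C7, C7 carries the amino group, and C7 is bonded to the ring oxygen. So C7 and N1 both hold on to the same oxygen, yet they are not bonded to one another.

Now the product, `C[C:5]1=[CH:4][C:7]2(N)O[N:1]12`. Once C7 and N1 are joined, these two atoms and the oxygen make a ring of three atoms, and N1, C5, C4 and C7 make a ring of four atoms. The two rings share the new bond. The reacting atoms C7 and N1 at the transition state form that ring of three with the bridging oxygen.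

What do we want to know? How high does the energy stand along the way? Where on the path does the transition state lie? How long is C7-N1 at a given point, and what bond order does it have there?

We need two conventions on the board while we walk along. For the energies, barriers are counted from the minimum at the reactant end of the path; unless something else is named they are given in electronic energy, in the gas phase, at B3LYP-D3(BJ)/def2-SVP. For the bonding, the charges are IAO charges and the bond orders are of Wiberg's kind, in the IAO basis.

As for the overall form of the journey, the calculation finds that the path has a single stage.

We walk from the reactant end and keep our eyes on the two atoms that flank the oxygen. The thing to look at is the distance across the ring from C7 to N1 and the bond order that goes with it. The calculation gives us a stop on the way up: 25% into the stretch of the path in which the bonds change, the electronic energy at B3LYP-D3(BJ)/def2-SVP in the gas phase stands at 79.3 kcal/mol above the minimum at the reactant end of the path; C7-N1 is 1.87 Å long (bond order 0.31).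

Next we ask for the top. In the calculation, the transition state lies at 42% of the stretch of the path in which the bonds change. The climb to that point comes out as an 80.4 kcal/mol barrier in electronic energy above the minimum at the reactant end of the path at B3LYP-D3(BJ)/def2-SVP in the gas phase. On the same geometries, the second treatment gives a 76.8 kcal/mol barrier in electronic energy above the minimum at the reactant end of the path at ωB97M-V/def2-TZVP//B3LYP-D3(BJ)/def2-SVP in the gas phase.

What remains is the far end of the stretch. There we look once again at the shared edge of the two small rings, at its length, its bond order, and at the energy that the molecule has there. According to the calculation, 100% into the stretch of the path in which the bonds change, the electronic energy at B3LYP-D3(BJ)/def2-SVP in the gas phase stands at 73.6 kcal/mol above the minimum at the reactant end of the path; C7-N1 is 1.51 Å long (bond order 0.82).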